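`CC(=O)/[C:1](=[CH:2]/[CH:6]=[CH2:4])[CH:3]=[CH2:5]>>CC(=O)[C:1]1=[CH:3][CH2:5][CH2:4][CH:6]=[CH:2]1`

`CC(=O)c1ccc(/[C:1](=[CH:2]/[CH:6]=[CH2:4])[CH:3]=[CH2:5])cc1>>CC(=O)c1ccc([C:1]2=[CH:3][CH2:5][CH2:4][CH:6]=[CH:2]2)cc1`

One class holds both reactions shown: taken from left to right as drawn, either one is a 6 pi electrocyclic ring closure.

The single change between the two structures is the group on C1: an acetyl group in the acetyl member, a 4-acetylphenyl group in the 4-acetylphenyl member. On the left-hand side of each reaction stands an open-chain triene whose carbon chain runs C4, C6, C2, C1, C3, C5, with methylene ends at C4 and C5 and double bonds C4-C6, C2-C1 and C3-C5. On the right-hand side of each reaction stands a six-membered ring with two ring double bonds, and the group is a substituent on that ring. The right-hand side has one new bond, C4-C5, between the two former methylene ends. C4-C6 drops to a single bond, C2-C1 drops to a single bond and C3-C5 drops to a single bond. C6-C2 rises to a double bond and C1-C3 rises to a double bond. No pair of bonded atoms comes apart. In the acetyl member, the carbonyl carbon of the acetyl group is bonded directly to C1 on both sides, so the group sits on an atom whose bonds change. In the 4-acetylphenyl member, a carbon of the benzene ring is bonded to C1 on both sides, so that ring sits on the same atom, and the acetyl group stands further off, at the para position of the benzene ring.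

Only the level changes; the reaction energies stay electronic and in the gas phase; one definition serves both members: right-hand side less left-hand side, taken between the reactant and the product, each at its lowest located minimum; reaction energies are ranked with their signs, the more negative being the lower, and not ranked at 1.0 kcal/mol or less apart; structures are not part of the comparison: reactants and products are those optimised at B3LYP-D3(BJ)/def2-SVP for both levels. Taken at B3LYP/def2-SVP, the reaction energy is -21.6 kcal/mol in the acetyl member's case and -18.1 kcal/mol in the 4-acetylphenyl member's, so that the acetyl member lies 3.5 kcal/mol lower. The acetyl member's reaction energy at B3LYP-D3(BJ)/def2-SVP amounts to -22.5 kcal/mol, the 4-acetylphenyl member's to -18.8 kcal/mol: the acetyl member is lower in reaction energy by 3.7 kcal/mol. On paper, the 4-acetylphenyl member's reaction forwards and the acetyl member's backwards add up to an exchange, whose energy is the 4-acetylphenyl member's reaction energy less the acetyl member's. The acetyl member's reaction energy shifts by -0.9 kcal/mol between B3LYP/def2-SVP and B3LYP-D3(BJ)/def2-SVP; the 4-acetylphenyl member's shifts by -0.7 kcal/mol; the difference was +3.5 kcal/mol and becomes +3.7 kcal/mol: a change of 0.2 kcal/mol. For this class the count runs over 146 pairs, which draw on 97 reactions: by size, reaction energies shift by 0.8 kcal/mol in the median and differences change by 0.3 kcal/mol; eight in ten differences change by no more than 1.0 kcal/mol; a lower member can be named at B3LYP/def2-SVP in 98 pairs: at B3LYP-D3(BJ)/def2-SVP the same member is lower in 95, the other in none, and the call is too close in 3; this pair was itself counted for the class. Looking ahead to the next pair of this class, no correction is applied: the difference at B3LYP/def2-SVP is taken over at B3LYP-D3(BJ)/def2-SVP, and eight times out of ten that misses by 1.0 kcal/mol or less; the ranking is kept in 95 of 98 ranked pairs; for a single reaction energy the median shift is 0.8 kcal/mol: at least twice a difference's 0.3 kcal/mol; the accuracy of either level is not what these counts test. This pair's own difference changes by 0.2 kcal/mol between the two settings, within the rule's 1.0 kcal/mol; at B3LYP/def2-SVP as at B3LYP-D3(BJ)/def2-SVP, the lower reaction energy belongs to the acetyl member.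

How often such an estimate holds was counted on some computed cases of the class; for further cases it may hold less often.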